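Which bonds have to be made and which broken in `C/[N+:8]([CH2-:4])=[CH:2]\C#N.C[Se][CH:5]=[CH2:3]>>C[Se][C@@H:5]1[CH2:4][N:8](C)[C@@H:2](C#N)[CH2:3]1`?

The step drawn here, read from left to right, is a 1,3-dipolar cycloaddition of an azomethine ylide to an alkene.

Two bonds form, C2-C3 and C4-C5, and the drawn structures show none breaking. C3-C5, the double bond of the alkene, drops to a single bond, and so does C2-N8, the double bond of the ylide.

What does the ylide bring to these bonds? It is a chain of three heavy atoms, C4, N8 and C2, with N8 in the middle. C4 is a methylene end and carries the formal negative charge. N8 carries the formal positive charge and a methyl group, and it is drawn with a double bond to C2. C2 bears one hydrogen and a cyano group.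

What does the alkene bring? It is a vinyl group on selenium, and the other substituent on selenium is a methyl group. C3 is the bare methylene end of the alkene. C5 bears one hydrogen and the methylselanyl group.

Which end meets which? The labels pair C2, the carbon with the cyano group, with C3, the methylene end of the alkene. They pair C4, the methylene end of the ylide, with C5, the carbon bearing selenium.

What is new in the product? A five-membered ring of four carbons and one nitrogen now runs through C2, C3, C5, C4 and N8. The formal charges are gone, N8 is a neutral amine nitrogen that keeps its methyl group, and C2 and C5 are stereocentres.

Geometries from B3LYP-D3(BJ)/def2-SVP; on them electronic energies in the gas phase, barriers from the complex of the two partners. Counted from the separated molecules this step's barrier at M06-2X/def2-TZVP is 2.1 kcal/mol: the two first bind to a complex 4.5 kcal/mol below them, and it is from that complex that the climb to the saddle point starts; so the barriers here count from it.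

6.6 kcal/mol at M06-2X/def2-TZVP, 5.7 kcal/mol at ωB97M-V/def2-TZVP: this step's barrier moves by -0.9 kcal/mol between the two. For that change the class's median is -0.3 kcal/mol over 308 steps computed alike; eight of ten lie between -0.6 kcal/mol and +0.2 kcal/mol; this step lies under the lower end of that span. A small median move, -0.3 kcal/mol: what counts on a next step of this class computed alike is the allowance, 0.5 kcal/mol around the barrier at M06-2X/def2-TZVP with the median added: it held in eight of ten or more of these steps. On this step itself 6.6 kcal/mol with the median added gives 6.3 kcal/mol, 0.6 kcal/mol from the 5.7 kcal/mol at ωB97M-V/def2-TZVP: outside that allowance; without the median added the miss is 0.9 kcal/mol; this step is itself among the 308 steps counted.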